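In `C1CN([CH2:6][c:3]2[n:10]([cH:9]cc2)-[c:5]2[c:1]([O:2]C)ccc[cH:4]2)CCN1C` (case A), a piperazine ring with a methyl group on one nitrogen carries on its other nitrogen a methylene bridge to C3 of a pyrrole ring, and N10 of that ring is bonded to C5 of a methoxybenzene ring. In `C[O:18][c:14]1[c:19](-[n:17]2[c:12]([CH2:11]Cc3cccc(OC)c3)n[nH][c:16]2=O)[cH:13]ccc1` (case B), a methoxybenzene ring leads through an ethylene chain to C12 of a triazolone ring, and N17 of that ring is bonded to C19 of another methoxybenzene ring. OrbMol v2 (a neural network potential) gave energies and structures. Each moving part is the bond from an azole nitrogen to a benzene carbon, and each benzene ring holds its methoxy group on a carbon beside that bond. In each the step is a biaryl-type turn through the plane. The substituents on the azole side set the molecules apart. Of the four atoms beside the axis of case A, C3 bears a methylene carbon, C9 bears a hydrogen, C1 bears a methoxy group and C4 bears a hydrogen. Going through the plane brings C3 of case A past C4 and C9 past C1. The twist of one ring against the other of case A reads 2° in the transition state, against about 75° at the start and about 75° at the end; the torsion angle C3-N10-C5-C1 of case A is 180° in the transition state. On the edge where C3 of case A faces C4, the closest contact at the transition state is H6···H4 at 1.91 Å; at the saddle point, where C9 of case A meets C1, H9···O2 is down to 1.98 Å. The potential stands in for ωB97M-V/def2-TZVPD. N10-C5 of case A is 1.42 Å at the start, 1.43 Å at the saddle point and 1.42 Å at the end; at the saddle point the angle N10-C5-C4 of case A comes to 120°; it is 120° at the start and 121° at the end. Values are gas-phase electronic energy, counted from the starting minimum. The path crosses a saddle point 12.1 kcal/mol above the start for case A and carries a return barrier of case A of 10.5 kcal/mol. One starting conformer of each molecule was followed. The step of case A ends 1.6 kcal/mol above its start. The triazolone ring of the other molecule brings its carbonyl group to the axis. Next to the axis of case B, C12 bears a methylene carbon, C16 bears a carbonyl oxygen, C14 bears a methoxy group and C13 bears a hydrogen. In the flat form of case B C12 lines up with C13, and C16 with C14. The twist about N17-C19 of case B moves from about 60° through 2° in the transition state to about 60°. Where C12 of case B passes C13, the nearest approach is H11···H13 at 1.79 Å. A turn about C14-O18 of case B comes with the motion. The passage meets a barrier of 22.3 kcal/mol for case B. Each molecule has one located transition state here, and others may exist. The end minus the start of case B is 0.3 kcal/mol, too little to call one the lower. Case B has the higher barrier, 10.2 kcal/mol above that of case A. Away from the axis, case A carries a piperazine ring on its bridge and case B a methoxybenzene ring on its chain. These molecules differ in more than the groups next to the axis.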